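`C[CH2:7][CH2:1][CH:4](N)[N:2]=O`

The bonds to be made and broken lie among the labelled atoms C7, C1, C4 and N2 in `C[CH2:7][CH2:1][CH:4](N)[N:2]=O>>N[CH:4]=[CH2:1].C[CH2:7][N:2]=O`. What changes in this step is this: a carbon-nitrogen bond forms, a carbon-carbon bond breaks, a carbon-nitrogen bond breaks and a carbon-carbon single bond becomes a double bond; the class of this step holds steps that start from one molecule, taken from two public data sets and computed anew, that share one pattern of such changes with it. Membership goes by the changing bonds and by which of them share an atom, not by what else the molecule bears; the largest member has 10 non-hydrogen atoms.

The reactant is an open chain of four carbon atoms whose end carbon, C4, carries an amino group, a nitroso group and one hydrogen. The nitroso nitrogen, N2, is joined to C4 by a single bond and to oxygen by a double bond. Next along the chain stands C1, a methylene carbon, and then C7, a second methylene carbon that carries the terminal methyl group. In the reactant N2 and C7 are three bonds apart, through C4 and C1. The new bond C7-N2 forms between them. C1-C7 breaks in the same step, C4-N2 breaks in the same step, and C4-C1 rises to a double bond. At the saddle point the reacting atoms C7, C1, C4 and N2 form a ring of four atoms. The products are two molecules: ethenamine, with C4 bearing the amino group on the new double bond and C1 as a methylene end, and nitrosoethane, with N2 now bearing C7 as part of an ethyl group.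

Barriers from the minimum at the reactant end of the path, in electronic energy, in the gas phase, on geometries optimised at B3LYP-D3(BJ)/def2-SVP. From B3LYP/def2-SVP to B3LYP-D3(BJ)/def2-SVP this step's barrier goes from 64.9 kcal/mol to 64.3 kcal/mol: by -0.6 kcal/mol. Over 419 steps of the class, computed alike, that change has a median of -0.5 kcal/mol; its middle eight tenths run from -1.5 kcal/mol to +0.1 kcal/mol: this step lies inside that span. The class's median move is small, -0.5 kcal/mol, so it is the allowance that counts; for a next step computed alike expect the barrier at B3LYP-D3(BJ)/def2-SVP within 1.0 kcal/mol of its barrier at B3LYP/def2-SVP plus the class's median: it held in eight of ten or more of these steps. This step's own barriers, 64.9 kcal/mol at B3LYP/def2-SVP and 64.3 kcal/mol at B3LYP-D3(BJ)/def2-SVP, differ by 0.6 kcal/mol; adding the median gives 64.4 kcal/mol and leaves 0.1 kcal/mol: within the allowance. The 419 steps counted include this step.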